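The bonds at issue can be read from the drawn reaction, `O=[N+]([O-])c1cccc(-[c:9]2[o:8][c:6](=O)[n:3](C3CC3)[n:4]2)c1>>O=[C:6]=[O:8].O=[N+]([O-])c1cccc([C:9]#[N+:4][N-:3]C2CC2)c1`: C9-O8 breaks and N3-C6 breaks, in the same step. The reactant, `O=[c:6]1[o:8][c:9](-c2cccc([N+](=O)[O-])c2)[n:4][n:3]1C1CC1`, holds a five-membered ring with a carbonyl group in it. Its ring carbon C9 bears the nitrophenyl group, and N3 bears the cyclopropyl group. On the right of the reaction, C6 keeps its carbonyl oxygen and carries O8 away with it, and C6-O8 rises to a double bond in the small molecule that leaves. C9-N4, drawn as a double bond in the ring, stands as a triple bond in the second product. That product keeps N3 and N4 joined, with a formal negative charge on N3 and a formal positive charge on N4.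

The step drawn here, read from left to right, is a loss of carbon dioxide from a 1,3,4-oxadiazol-2(3H)-one to a nitrile imine.

What, then, is the barrier of this step? How high does the saddle point lie above the reactant, which energy is meant by that height, and how far does the number move when the same structures are evaluated by another method? One saddle point can be quoted as several numbers, all correct, and each needs its convention named. For this discussion, energies are given in electronic energy at ωB97M-V/def2-TZVP//B3LYP-D3(BJ)/def2-SVP in the gas phase and a barrier is counted from the reactant at its lowest located minimum, unless something else is named. The saddle point of this step carries a 63.2 kcal/mol barrier at ωB97M-V/def2-TZVP//B3LYP-D3(BJ)/def2-SVP in the gas phase, in electronic energy, above the reactant at its lowest located minimum.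

The next question concerns the energy evaluation alone. With the saddle point and the minima on both sides kept as optimised at B3LYP-D3(BJ)/def2-SVP, the barrier in electronic energy above the reactant at its lowest located minimum in the gas phase comes to 56.2 kcal/mol at B3LYP-D3(BJ)/def2-SVP, 53.4 kcal/mol at B3LYP-D3(BJ)/def2-TZVP, 61.9 kcal/mol at ωB97X-D/def2-TZVP and 63.2 kcal/mol at ωB97M-V/def2-TZVP. Two of these values can also be read as shifts. With B3LYP-D3(BJ)/def2-SVP as the reference, B3LYP-D3(BJ)/def2-TZVP//B3LYP-D3(BJ)/def2-SVP gives a barrier, counted from the reactant at its lowest located minimum, that is 2.8 kcal/mol lower, in electronic energy in the gas phase. In the same comparison, with B3LYP-D3(BJ)/def2-SVP as the reference, ωB97X-D/def2-TZVP//B3LYP-D3(BJ)/def2-SVP gives a barrier, counted from the reactant at its lowest located minimum, that is 5.7 kcal/mol higher, in electronic energy in the gas phase.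

Where the step leads is the remaining question, with the two products on the right of the drawn reaction as its end point. The step shows a 41.2 kcal/mol reaction energy at B3LYP-D3(BJ)/def2-SVP in the gas phase, in electronic energy, between the minima at the two ends of the path. The path ends with a 47.5 kcal/mol reaction energy at ωB97M-V/def2-TZVP//B3LYP-D3(BJ)/def2-SVP in the gas phase, in electronic energy, between the minima at the two ends of the path.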